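Start from the drawing: `CO[B:5](OC)[C@H:3]1[CH:8]=[CH:7][CH:9]=[C:1]1OC`. Five carbons make up the ring. C3 is the one ring carbon with no double bond; it carries a hydrogen and, through B5, the dimethoxyboryl group. C3 has two ring neighbours, C8 and C1. C1 carries a methoxy group and is double-bonded to C9. C8 carries a hydrogen and is double-bonded to C7. A single bond between C7 and C9 closes the ring. Boron therefore has two neighbouring carbons to move to: a plain ring carbon on one side, the carbon with the methoxy group on the other.

The shift away from the group is drawn as `CO[B:5](OC)[C@H:3]1[CH:8]=[CH:7][CH:9]=[C:1]1OC>>CO[B:5](OC)[C@@H:8]1[CH:3]=[C:1](OC)[CH:9]=[CH:7]1`. Here B5-C8 forms and B5-C3 breaks. C3-C1 and C7-C9 rise to double bonds, while C8-C7 and C9-C1 drop to single bonds. The methoxy group stays on a doubly bonded carbon.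

The shift onto the substituted carbon is drawn as `CO[B:5](OC)[C@@H:3]1[CH:8]=[CH:7][CH:9]=[C:1]1OC>>CO[B:5](OC)[C@:1]1(OC)[CH:3]=[CH:8][CH:7]=[CH:9]1`. Here B5-C1 forms and B5-C3 breaks. C3-C8 and C9-C7 rise to double bonds, while C1-C9 and C7-C8 drop to single bonds. C1 ends up holding both the methoxy group and B5. Both paths break B5-C3 and differ in the receiving carbon. The reactants drawn for them are mirror images, but either enantiomer can take either path.

The forecaster pictured a transition state with a partly cationic boron and a partly anionic ring. The forecaster reasoned that the methoxy group would make C1 the least attractive terminus for an electrophilic boron. It reasoned that landing boron on C1 would give a quaternary carbon and would take the methoxy group out of conjugation with the diene. The shift to C8 should leave the methoxy group on a vinylic carbon in full conjugation with the diene. That product should be the more stable one, and the transition state leading to it should be lower too. The forecaster argued that both effects would point the same way. The forecaster expected that the shift away from the group would have the lower barrier. It judged that the electronic bias would not be large, and it thought that the quaternary centre would be only partly developed at the transition state. From that the forecaster guessed a definite size for the gap.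

For the energies from here on, unless the sentence names something else, read every energy as electronic energy at ωB97M-V/def2-TZVP on geometries from B3LYP-D3(BJ)/def2-SVP in the gas phase and every barrier as measured from the reactant at its lowest located minimum. Turning to the two barriers, the blind forecast that the shift away from the group path would have the lower barrier holds: the barrier in electronic energy above the reactant at its lowest located minimum at ωB97M-V/def2-TZVP//B3LYP-D3(BJ)/def2-SVP in the gas phase on the shift onto the substituted carbon path, 25.3 kcal/mol, is higher than that on the shift away from the group path, 15.6 kcal/mol. The blind forecast of 4.0 kcal/mol for the gap by which the shift away from the group path would lie below the other, both barriers taken in electronic energy above the reactant at its lowest located minimum at ωB97M-V/def2-TZVP//B3LYP-D3(BJ)/def2-SVP in the gas phase, came out 5.7 kcal/mol too small. As one figure, the barrier in electronic energy above the reactant at its lowest located minimum at ωB97M-V/def2-TZVP//B3LYP-D3(BJ)/def2-SVP in the gas phase of the shift away from the group path lies 9.7 kcal/mol below that of the shift onto the substituted carbon path. The shift away from the group path is favoured over the shift onto the substituted carbon path, of the paths computed. A second pair of barriers: the barrier in electronic energy above the reactant at its lowest located minimum at B3LYP-D3(BJ)/def2-SVP in the gas phase on the shift away from the group path, 14.6 kcal/mol, is lower than that on the shift onto the substituted carbon path, 25.1 kcal/mol. For the two products, the reaction energy in electronic energy between the reactant and the product, each at its lowest located minimum at ωB97M-V/def2-TZVP//B3LYP-D3(BJ)/def2-SVP in the gas phase on the shift away from the group path, 0.9 kcal/mol, is lower than that on the shift onto the substituted carbon path, 13.3 kcal/mol.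

Now the transition states. By bond order is meant the Wiberg bond order in the IAO basis, by charge the IAO charge, at B3LYP-D3(BJ)/def2-SVP. The transition state is central in both paths. One optimised structure has B5-C8 at 1.79 Å and B5-C3 at 1.77 Å at the transition state of the shift away from the group path. Its rival has B5-C1 at 1.81 Å and B5-C3 at 1.89 Å at the transition state of the shift onto the substituted carbon path. B5-C1 and B5-C3 are about equally far along at the transition state of the shift onto the substituted carbon path. Next come the charges on boron and on C3. The charge on B5 at the transition state of the shift onto the substituted carbon path, 0.49 e, and that at the transition state of the shift away from the group path, 0.48 e, are about the same, and the charge on C3 at the transition state of the shift away from the group path, -0.27 e, is more negative than that at the transition state of the shift onto the substituted carbon path, -0.21 e.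

Does the B5-C3 distance at the transition state go along with the barrier in this pair?

In this pair the lower barrier in electronic energy above the reactant at its lowest located minimum at ωB97M-V/def2-TZVP//B3LYP-D3(BJ)/def2-SVP in the gas phase goes with the shorter B5-C3 distance at the transition state.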